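Two new bonds have to be made in `C/[CH:5]=[CH:7]/[CH:4]=[CH:2]/C.FC[CH:8]=[O:1]>>C[C@H:5]1[CH:7]=[CH:4][C@@H:2](C)[O:1][C@@H:8]1CF`: C5-C8 and C2-O1. C8-O1 drops to a single bond, C5-C7 drops to a single bond, C4-C2 drops to a single bond, and C7-C4 rises to a double bond. As drawn, from left to right, this step is a hetero-Diels-Alder reaction of a diene with a heterodienophile. In the drawn reactants, C5 and C2 are the two ends of the four-carbon chain C5, C7, C4, C2, and each carries a methyl group. C8 carries the fluoromethyl group and is doubly bonded to O1. C5 meets C8 and C2 meets O1, so a ring closes. The product is a ring of six atoms with one oxygen, and its double bond lies between C7 and C4.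

At the saddle point the reacting atoms form a ring of six atoms, and the shape is exo. The saddle point and the minima on both sides were optimised at B3LYP-D3(BJ)/def2-SVP in the gas phase; the other levels are single points on those geometries. How high does the saddle point stand above the separated molecules? What barrier does each of the other levels assign to these structures, and what reaction energy? Here the level is B3LYP-D3(BJ)/def2-SVP in the gas phase, energies are told in electronic energy and a barrier is measured from the separated molecules, save where something else is named. The optimised saddle point gives a barrier of 16.6 kcal/mol in electronic energy above the separated molecules at B3LYP-D3(BJ)/def2-SVP in the gas phase. A single point on the optimised structures yields a barrier of 25.0 kcal/mol in electronic energy above the separated molecules at B3LYP/def2-SVP//B3LYP-D3(BJ)/def2-SVP in the gas phase. The next single point yields a barrier of 20.7 kcal/mol in electronic energy above the separated molecules at ωB97X-D/def2-SVP//B3LYP-D3(BJ)/def2-SVP in the gas phase.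

Now the reaction energies. Between reactants and product, the calculation places a -27.6 kcal/mol reaction energy in electronic energy between the separate, relaxed molecules of the two sides at B3LYP-D3(BJ)/def2-SVP in the gas phase. The first single point then yields a -19.8 kcal/mol reaction energy in electronic energy between the separate, relaxed molecules of the two sides at B3LYP/def2-SVP//B3LYP-D3(BJ)/def2-SVP in the gas phase. The second single point gives a -33.0 kcal/mol reaction energy in electronic energy between the separate, relaxed molecules of the two sides at ωB97X-D/def2-SVP//B3LYP-D3(BJ)/def2-SVP in the gas phase.

Each barrier can now be set against the one from the level of the optimisation. With B3LYP-D3(BJ)/def2-SVP as the reference, B3LYP/def2-SVP//B3LYP-D3(BJ)/def2-SVP gives a barrier, counted from the separated molecules, that is 8.4 kcal/mol higher, in electronic energy in the gas phase. In the same way, with B3LYP-D3(BJ)/def2-SVP as the reference, ωB97X-D/def2-SVP//B3LYP-D3(BJ)/def2-SVP gives a barrier, counted from the separated molecules, that is 4.1 kcal/mol higher, in electronic energy in the gas phase.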